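In `c1(C(F)(F)F)c(OC[CH:7]=[CH2:8])[c:9]cc(NC(C2(CC2)C)=O)c1>>C1CC1(C(=O)Nc1cc(C(F)(F)F)c2[c:9]([C@H:7](CO2)[CH2:8])c1)C`, one bond has to be made, C7-C9, and none has to be broken. C9 is the ring carbon that carries the unpaired electron, and it stands next to the ring carbon bearing the oxygen of the allyloxy group. C7 is the inner alkene carbon of that group, two bonds from the oxygen, and C8 is its terminal carbon. In the product C8-C7 turns into a single bond, and C8 carries the radical as a methylene end. The reaction is a five-membered ring closure by an aryl radical onto an allyl group. The trifluoromethyl group stands on the other ring carbon next to the oxygen-bearing one, and the amide nitrogen stands on a ring carbon two positions from C9. Only hydrogen atoms sit on C7 and C8 beyond the carbon chain itself. How far apart are C7 and C9 in the transition structure, and how far has C8-C7 moved from its length in the reactant? The alkene appears with C8-C7 at 1.32 Å at the path's reactant end. Next comes C8-C7 measuring 1.34 Å at the transition state, beside C7-C9 measuring 2.31 Å in the transition state. The closed ring has C7-C9 measuring 1.52 Å at the end of the path, beside C8-C7 measuring 1.48 Å at the end of the path. OrbMol v2 (a neural network potential) supplied the geometries and energies. For the energies here, counting starts at the minimum on the reactant side, in gas-phase electronic energy. How high is the climb to this transition state? The computation returns a barrier of 2.5 kcal/mol. Where does the step end? It comes with a -34.2 kcal/mol reaction energy, from the first minimum to the last. The path began from a single initial conformer. The potential was built to copy ωB97M-V in def2-TZVPD.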